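`C[C@H:7](C=O)[CH2:4][N+:6](C)(C)[O-:3]`

Which of the bonds H7-O3, H7-C7 and C4-N6 have to be made, and which broken, in `C[C@H:7](C=O)[CH2:4][N+:6](C)(C)[O-:3]>>C[C:7](C=O)=[CH2:4].C[N:6](C)[OH:3]`?

As drawn, from left to right, this step is a Cope elimination.

H7-O3 is new on the product side, while H7-C7 and C4-N6 are gone. H7 passes from C7 to O3, and N6 leaves C4. C7-C4 rises to a double bond.

What is the molecule on the left? `C[C@H:7](C=O)[CH2:4][N+:6](C)(C)[O-:3]` is an amine oxide. N6 carries two methyl groups, C4 and O3, with a formal positive charge on N6 and a formal negative charge on O3. C4 is a methylene group between N6 and C7. C7 is a stereocentre as drawn, carrying H7, a methyl group and a formyl group.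

What stands on the right? There are two neutral molecules. `[CH2:4]=[C:7](C)C=O` is an unsaturated aldehyde: C7 bears the methyl and formyl groups and a double bond to the methylene end C4. `C[N:6](C)[OH:3]` is dimethylhydroxylamine, with O3 bonded to N6 and the former H7.

One set of geometries, optimised at B3LYP-D3(BJ)/def2-SVP, serves both levels; a reaction energy is the difference between the separate, relaxed molecules of the two sides; the energies are electronic, in the gas phase.

This step's reaction energy reads 2.7 kcal/mol at M06-2X/def2-TZVP and 3.2 kcal/mol at ωB97M-V/def2-TZVP; the shift is +0.5 kcal/mol.

For this class (61 counted steps), the median shift is -0.4 kcal/mol, with eight of ten between -0.8 kcal/mol and 0.0 kcal/mol; among those counted, this step lies over that span.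

With a further step of this class in hand, its reaction energy at M06-2X/def2-TZVP less 0.4 kcal/mol stands for the one at ωB97M-V/def2-TZVP, usually to within 0.4 kcal/mol, that span's farthest reach from its median; that margin is on the change of level alone.

On this step: 2.7 kcal/mol less 0.4 kcal/mol gives 2.3 kcal/mol, where ωB97M-V/def2-TZVP gives 3.2 kcal/mol, 0.9 kcal/mol away, outside the margin.

How often such an estimate holds was counted on some computed cases of the class; for further cases it may hold less often.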